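On seeing `CC[C:8]#[N+:1][CH2-:9].CCO[C:5]#[CH:4]>>CCO[C:5]1=[CH:4][CH2:9][N:1]=[C:8]1CC`, the forecaster reasoned that the two end carbons of the carbon-nitrogen-carbon chain would add across the triple bond in one concerted event. As drawn, from left to right, this step is a 1,3-dipolar cycloaddition of a nitrile ylide to an alkyne. Partner A is `[CH2-:9][N+:1]#[C:8]CC`, which bears N1, C8 and C9, and partner B is `[CH:4]#[C:5]OCC`, which bears C4 and C5. As drawn, C9 is a methylene end with a formal negative charge, N1 carries a formal positive charge, and C8 carries the ethyl group. In partner B, C5 carries the ethoxy group through its oxygen, and C4 is the terminal carbon with its hydrogen. Two bonds form, C8-C5 and C9-C4. The product as drawn is a five-membered ring that holds one nitrogen, with the ethoxy group on a ring double bond.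

The forecaster pictured C9 as the carbanionic, nucleophilic end and C8 as a carbene-like, electrophilic end, a polarity that is probably mistaken, since the nucleophilic end of a simple nitrile ylide is usually the nitrile carbon, here C8. The forecaster judged both partners electron-rich, and it reasoned from that picture that the filled orbital of partner A on C9 would meet the empty orbital of partner B at C4. The ethoxy group was mistakenly thought to push that empty orbital onto the unsubstituted terminus, when as a π donor it pushes the alkyne's filled orbital there instead. The forecaster concluded that C9-C4 should be noticeably shorter at the transition state and that C8-C5 should be considerably longer. The forecaster reasoned that the ethoxy group should make partner B a poorer electrophile and push the barrier up. It reasoned that the strong ring-forming exothermicity and the coefficient match it had assumed should pull the other way. The forecaster expected only slight pyramidalization of the alkyne carbons and slight bending of partner A. The forecaster inferred that a strongly exothermic step with forming bonds still long should have an early transition state.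

The frontier orbitals of the separate molecules open the calculated picture. Their filled levels are the HOMO of partner A at -5.3 eV at B3LYP-D3(BJ)/def2-SVP and the HOMO of partner B at -6.5 eV at B3LYP-D3(BJ)/def2-SVP. Their empty levels are the LUMO of partner A at -0.1 eV at B3LYP-D3(BJ)/def2-SVP and the LUMO of partner B at 1.3 eV at B3LYP-D3(BJ)/def2-SVP. Across the two possible pairings, the gap from the HOMO of partner A to the LUMO of partner B at B3LYP-D3(BJ)/def2-SVP, 6.6 eV, and the gap from the HOMO of partner B to the LUMO of partner A at B3LYP-D3(BJ)/def2-SVP, 6.4 eV, are about the same.

Now the path itself. The path runs in one stage. Its optimised transition state has C8-C5 measuring 2.29 Å at the transition state. The forecast of 2.60 Å for C8-C5 is 0.31 Å longer than the calculated value. For the contact at the methylene end of partner A, the geometry has C9-C4 measuring 2.83 Å. The forecast of 2.20 Å for C9-C4 is 0.63 Å shorter than the calculated value. Set side by side, C9-C4 at the transition state, 2.83 Å, is longer than C8-C5, 2.29 Å. The finished ring has C8-C5 measuring 1.48 Å at the product end of the path and C9-C4 measuring 1.50 Å.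

Bond orders are Wiberg bond orders in the IAO basis and charges are IAO charges, at B3LYP-D3(BJ)/def2-SVP. For the electrons shared across the new contacts, the bond order of C8-C5 at the transition state, 0.21, is larger than that of C9-C4, 0.15. Inside the partners, the same structure has a bond order of 2.57 for C5-C4 at the transition state and a bond order of 1.50 for C9-N1. Expressed as progress, C8-C5 has covered 20% of the way to its product bond order, and C9-C4 has covered 15% of the way to its product bond order. The two forming bonds have made 17% of their change in bond order on average, alongside a synchronicity of 0.85 at the transition state. The blind forecast that the transition state would be early holds: the transition state is early.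

For the energetics of the step, energies are given in electronic energy with zero-point energy at ωB97M-V/def2-TZVP//B3LYP-D3(BJ)/def2-SVP in the gas phase and a barrier is counted from the separated molecules, unless something else is named. Reaching the saddle geometry costs energy in both molecules: the electronic distortion energy of partner A at B3LYP-D3(BJ)/def2-SVP in the gas phase, 7.0 kcal/mol, and that of partner B, 6.6 kcal/mol, are about the same. With the interaction between the distorted partners included, the 7.0 kcal/mol of electronic energy to distort partner A, the 6.6 kcal/mol of electronic energy to distort partner B and the electronic interaction energy of -9.1 kcal/mol between them add up to the barrier of 4.5 kcal/mol in electronic energy above the separated molecules at B3LYP-D3(BJ)/def2-SVP in the gas phase. Over the whole step, the calculation has a -100.6 kcal/mol reaction energy between the separate, relaxed molecules of the two sides, in electronic energy with zero-point energy at ωB97M-V/def2-TZVP//B3LYP-D3(BJ)/def2-SVP in the gas phase. The height of the step is settled by a barrier that comes to 7.2 kcal/mol above the separated molecules, in electronic energy with zero-point energy at ωB97M-V/def2-TZVP//B3LYP-D3(BJ)/def2-SVP in the gas phase. The blind forecast of 11.0 kcal/mol for the barrier in electronic energy with zero-point energy above the separated molecules at ωB97M-V/def2-TZVP//B3LYP-D3(BJ)/def2-SVP in the gas phase lies 3.8 kcal/mol over the calculated value.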